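In the drawn reactant, `CCCC[C@@:8]1([F:1])[N:6]=[N:4]1`, C8 carries a fluorine, F1, and a butyl chain, and it shares a ring with N6 and N4, two nitrogens joined by a double bond. The ring as drawn has three members. The whole step reads `CCCC[C@@:8]1([F:1])[N:6]=[N:4]1>>CCCC[C:8][F:1].[N:6]#[N:4]`. The step drawn here, read from left to right, is a loss of dinitrogen from a diazirine to a carbene.

Which bonds have to change? C8-N6 and C8-N4 break in the same step, and N6-N4, drawn double in the ring, is drawn triple in `N#N`. F1 and the chain stay on C8 in `CCCC[C]F`.

Does the path stop anywhere between its two ends? The path runs in one stage.

What becomes of the two ring bonds on the way to the saddle point? The optimised reactant has C8-N6 measuring 1.43 Å at the reactant end of the path and C8-N4 measuring 1.44 Å. The saddle point itself has 1.72 Å for C8-N6 and 2.02 Å for C8-N4 at the transition state.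

How far has each bond come in electronic terms? Here the bond orders are of Wiberg's kind, in the IAO basis and the charges are IAO charges, at B3LYP-D3(BJ)/def2-SVP. In the calculation, C8-N6 has made 31% of its change in bond order at the transition state, and C8-N4 has made 44% of its change in bond order.

Where between reactant and product does this point lie? This is an early transition state.

Does the charge on the ring carbon stay put while its two nitrogen neighbours are leaving? The calculation places 0.43 e on C8 at the reactant end of the path and 0.23 e on C8 at the transition state.

How high is the climb to this point? For the energies, energies are given in electronic energy at PBE0-D3(BJ)/def2-SVP//B3LYP-D3(BJ)/def2-SVP in the gas phase and a barrier is counted from the minimum at the reactant end of the path, unless something else is named. The calculation gives a 42.7 kcal/mol barrier at PBE0-D3(BJ)/def2-SVP//B3LYP-D3(BJ)/def2-SVP in the gas phase, in electronic energy, above the minimum at the reactant end of the path.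

And where does the step end, once the carbon fragment and dinitrogen stand apart? The two ends of the path are separated by a 21.4 kcal/mol reaction energy at PBE0-D3(BJ)/def2-SVP//B3LYP-D3(BJ)/def2-SVP in the gas phase, in electronic energy, between the minima at the two ends of the path. This step's reaction energy is better taken from ωB97M-V/def2-TZVP, which on the same geometries gives +6.5 kcal/mol. ωB97M-V/def2-TZVP also gives this step a barrier of 37.1 kcal/mol, though there it is not clearly the better level.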